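`C[N+:10](=[CH2:8])[CH-:5]/[CH:7]=[C:9](/c1ccc(C#N)cc1)[CH3:2]`

A: One bond forms, H2-C8, and one breaks, H2-C2, in this reaction: `C[N+:10](=[CH2:8])[CH-:5]/[CH:7]=[C:9](/c1ccc(C#N)cc1)[CH3:2]>>C[N:10]([CH3:8])/[CH:5]=[CH:7]\[C:9](c1ccc(C#N)cc1)=[CH2:2]`.

B: What else has to change in the drawing?

A: C2-C9 rises to a double bond, and so does C7-C5. C9-C7 drops to a single bond, and so does N10-C8. The left side carries a formal plus charge on N10 and a formal minus charge on C5; the right side carries neither. C2 is the methyl carbon on C9, which also bears the aryl ring with its cyano group, and C8 is the methylene carbon on N10.

B: What do we call the step?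

A: The step drawn here, read from left to right, is a [1,6] shift of hydrogen from a methyl group, cis to the dipole on the far carbon of the vinyl group, to the methylene end of a vinyl azomethine ylide, giving an N-methyl-1-aminodiene.

B: Now the questions. How high is the barrier at this saddle point? Does one figure serve, or does it move with the kind of energy? Does it move with the level of theory?

A: We need a convention before any figure. Energies are given in electronic energy at ωB97M-V/def2-TZVP//B3LYP-D3(BJ)/def2-SVP in the gas phase and a barrier is counted from the reactant at its lowest located minimum, unless something else is named. On that footing the step has a 6.7 kcal/mol barrier at ωB97M-V/def2-TZVP//B3LYP-D3(BJ)/def2-SVP in the gas phase, in electronic energy, above the reactant at its lowest located minimum.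

B: What does zero-point energy do to that?

A: The step shows a 4.6 kcal/mol barrier at ωB97M-V/def2-TZVP//B3LYP-D3(BJ)/def2-SVP in the gas phase, in electronic energy with zero-point energy, above the reactant at its lowest located minimum. Beside it stands a second comparison: the barrier, counted from the reactant at its lowest located minimum, falls by 2.1 kcal/mol when electronic energy with zero-point energy takes the place of electronic energy at B3LYP-D3(BJ)/def2-SVP in the gas phase.

B: And enthalpy?

A: Here the step has a 3.7 kcal/mol barrier at ωB97M-V/def2-TZVP//B3LYP-D3(BJ)/def2-SVP in the gas phase, in enthalpy, above the reactant at its lowest located minimum. The barrier, counted from the reactant at its lowest located minimum, falls by 3.0 kcal/mol when enthalpy takes the place of electronic energy at B3LYP-D3(BJ)/def2-SVP in the gas phase.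

B: Free energy, with every vibration treated as harmonic?

A: That gives a 6.1 kcal/mol barrier at ωB97M-V/def2-TZVP//B3LYP-D3(BJ)/def2-SVP in the gas phase, in free energy (harmonic, 1 atm), above the reactant at its lowest located minimum. The barrier, counted from the reactant at its lowest located minimum, moves by 0.6 kcal/mol when free energy (harmonic, 1 atm) takes the place of electronic energy at B3LYP-D3(BJ)/def2-SVP in the gas phase: the two values count as about the same.

B: What does the treatment of low modes after Grimme change in the recipe?

A: Each vibration's entropy is placed between that of a harmonic oscillator and that of a free rotor, the softer vibrations lying nearer the rotor, while zero-point energy and enthalpy stay harmonic. With that treatment the step shows a 5.6 kcal/mol barrier at ωB97M-V/def2-TZVP//B3LYP-D3(BJ)/def2-SVP in the gas phase, in free energy (low modes after Grimme, 1 atm), above the reactant at its lowest located minimum.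

B: And the standard state?

A: In the harmonic treatment the step has a 6.1 kcal/mol barrier at ωB97M-V/def2-TZVP//B3LYP-D3(BJ)/def2-SVP in the gas phase, in free energy (harmonic, 1 M), above the reactant at its lowest located minimum. With the low modes after Grimme it has a 5.6 kcal/mol barrier at ωB97M-V/def2-TZVP//B3LYP-D3(BJ)/def2-SVP in the gas phase, in free energy (low modes after Grimme, 1 M), above the reactant at its lowest located minimum.

B: Keep the geometries and change the level. What comes out?

A: The barrier in electronic energy above the reactant at its lowest located minimum in the gas phase, always with the saddle point and the minima on both sides as optimised at B3LYP-D3(BJ)/def2-SVP, comes to 6.9 kcal/mol at B3LYP-D3(BJ)/def2-SVP, 8.9 kcal/mol at B3LYP-D3(BJ)/def2-TZVP, 4.4 kcal/mol at ωB97X-D/def2-SVP, 6.6 kcal/mol at ωB97X-D/def2-TZVP and 6.7 kcal/mol at ωB97M-V/def2-TZVP.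

B: Change the basis set alone, starting from the level of the geometries.

A: From B3LYP-D3(BJ)/def2-SVP to B3LYP-D3(BJ)/def2-TZVP//B3LYP-D3(BJ)/def2-SVP the barrier, counted from the reactant at its lowest located minimum, rises by 2.0 kcal/mol; both barriers are in electronic energy in the gas phase.

B: The functional alone?

A: From B3LYP-D3(BJ)/def2-SVP to ωB97X-D/def2-SVP//B3LYP-D3(BJ)/def2-SVP the barrier, counted from the reactant at its lowest located minimum, falls by 2.5 kcal/mol; both barriers are in electronic energy in the gas phase.

B: Both at once?

A: From B3LYP-D3(BJ)/def2-SVP to ωB97X-D/def2-TZVP//B3LYP-D3(BJ)/def2-SVP the barrier, counted from the reactant at its lowest located minimum, moves by 0.3 kcal/mol: the two values count as about the same; both barriers are in electronic energy in the gas phase.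

B: Where does the step lead?

A: The step has a reaction energy of -19.3 kcal/mol at B3LYP-D3(BJ)/def2-SVP in the gas phase, in electronic energy, between the minima at the two ends of the path. The step shows a reaction energy of -25.0 kcal/mol at ωB97M-V/def2-TZVP//B3LYP-D3(BJ)/def2-SVP in the gas phase, in electronic energy, between the minima at the two ends of the path.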